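In `[H]/N=[CH:9]/[C:7](O)=[CH:3]/N>>N=[C:9]=[C:7](O)[CH2:3]N`, C3-H9 is the bond to make and C9-H9 the bond to break. The steps of one class all share one pattern of changing bonds between the same elements; in this step a carbon-hydrogen bond forms, a carbon-hydrogen bond breaks, a carbon-carbon single bond becomes a double bond and a carbon-carbon double bond becomes a single bond; the members are steps that start from one molecule, taken from a public data set and computed anew. The class takes in which changing bonds share an atom and leaves out all else in a structure; in size the members go up to 8 non-hydrogen atoms. The reactant is an open chain of three carbons with a nitrogen at each end: an imine at one end, and at the other an enol that is also an enamine. C9 is the imine carbon: it carries H9 and a double bond to a nitrogen that bears one hydrogen. C7, the middle carbon, bears a hydroxyl group and a double bond to C3. C3 bears one hydrogen and an amino group with two hydrogens of its own. H9 changes carbon, from C9 to C3, two atoms that are both joined to C7 and are joined to each other by no bond. At the saddle point the reacting atoms form a ring of four atoms: C3, C7, C9 and H9. C7-C9 rises to a double bond and C7-C3 drops to a single bond. The product is a ketenimine: C9 now bears just the nitrogen and C7, through two double bonds in a row, and C3 is a methylene carbon bearing the former H9, a second hydrogen and the amino group. Counted from the minimum at the reactant end of the path: electronic energies, gas phase, geometries from B3LYP-D3(BJ)/def2-SVP throughout. At B3LYP/def2-SVP this step's barrier is 76.5 kcal/mol, at B3LYP-D3(BJ)/def2-SVP 76.6 kcal/mol: a move by +0.1 kcal/mol. Eight of ten of the 194 steps of its class computed alike show a move between -0.6 kcal/mol and +0.3 kcal/mol, with a median of -0.1 kcal/mol: this step lies inside that span. The class's median move is small, -0.1 kcal/mol, so it is the allowance that counts; for a next step computed alike expect the barrier at B3LYP-D3(BJ)/def2-SVP within 0.5 kcal/mol of its barrier at B3LYP/def2-SVP plus the class's median: it held in eight of ten or more of these steps. Left as it stands, this step's 76.5 kcal/mol at B3LYP/def2-SVP lies 0.1 kcal/mol from its barrier at B3LYP-D3(BJ)/def2-SVP; the class's median added gives a sum of 76.4 kcal/mol, 0.2 kcal/mol away: within the allowance; on this step the median added makes the miss larger, not smaller. This step is itself among the 194 steps counted.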